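An ester group, two methyl groups and a cyclic acetal sit on the reacting atoms of `COC(=O)[C:2]#[N+:7][N-:8]C.C[C:4]#[C:9]C1OCCO1>>COC(=O)[c:2]1[n:7][n:8](C)[c:4](C)[c:9]1C1OCCO1`. The step drawn here, read from left to right, is a 1,3-dipolar cycloaddition of a nitrile imine to an alkyne. In the nitrile imine `C[N-:8][N+:7]#[C:2]C(=O)OC`, the reacting atoms form the chain C2, N7, N8. C2 is joined to N7 by a triple bond and carries a methyl ester through its carbonyl carbon. N7 bears the formal positive charge and has no substituent. N8 bears the formal negative charge and a methyl group. The alkyne `C[C:4]#[C:9]C1OCCO1` has its triple bond between C4 and C9. A methyl group stands on C4. On C9 stands the acetal carbon of a dioxolane, a saturated ring of five atoms in which two oxygens are bonded to that carbon and are linked to each other by a two-carbon bridge. Two bonds form, and no bond breaks: C2-C9 joins the ester-bearing carbon to the acetal-bearing alkyne carbon, and N8-C4 joins the methylated nitrogen to the methyl-bearing alkyne carbon. In the product `COC(=O)[c:2]1[n:7][n:8](C)[c:4](C)[c:9]1C1OCCO1`, C2, N7, N8, C4 and C9 make up a neutral pyrazole ring, and the two triple bonds of the drawn reactants have become ring bonds. The new ring places the ester on C2 beside the dioxolane on C9, and the methyl group on N8 beside the methyl group on C4. The geometries come from B3LYP-D3(BJ)/def2-SVP; the barriers, electronic energies in the gas phase, count from the complex of the two partners. -2.4 kcal/mol: by so much this step's barrier moves from B3LYP/def2-SVP, 14.9 kcal/mol, to B3LYP-D3(BJ)/def2-SVP, 12.5 kcal/mol. Of its class 121 steps are computed alike: for them that move has a median of -1.9 kcal/mol, and eight of ten lie between -2.8 kcal/mol and 0.0 kcal/mol: this step lies inside that span. The class's median added to the barrier at B3LYP/def2-SVP estimates the barrier at B3LYP-D3(BJ)/def2-SVP for a next step computed alike, 1.9 kcal/mol being the allowance: in eight of ten cases or more a counted step stayed within the allowance. If nothing is added, this step's barrier at B3LYP/def2-SVP is 2.4 kcal/mol off the one at B3LYP-D3(BJ)/def2-SVP; counting the median in, the sum is 13.0 kcal/mol, the distance 0.5 kcal/mol: within the allowance. This step is itself among the 121 steps counted.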